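`C=[C:5]([CH:2]=[O:1])[CH2:6]N.N[OH:7]`

How high is the barrier of this step, and what margin do I keep on a further step of its class?

The ring in which the bonds change holds six atoms at the saddle point: C2, C6, C5, O7, H7 and O1, in that order round the ring. The step is drawn as `C=[C:5]([CH:2]=[O:1])[CH2:6]N.N[OH:7]>>C=[C:5]([O:7]N)[CH:2]([OH:1])[CH2:6]N`. The class of this step gathers steps that start from two molecules, drawn from a public data set and recomputed at one level, in each of which, as here, a carbon-carbon bond forms, a carbon-oxygen bond forms, a hydrogen-oxygen bond forms, a carbon-carbon bond breaks, a hydrogen-oxygen bond breaks and a carbon-oxygen double bond becomes a single bond. Of a structure only the changing bonds, and which of them have an atom in common, decide on membership; 10 non-hydrogen atoms is the largest member's size.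

Take the two molecules one at a time. The aldehyde `C=[C:5]([CH:2]=[O:1])[CH2:6]N` has its carbonyl carbon C2 doubly bonded to O1 and carrying one hydrogen. C2 is joined to C5, which bears no hydrogen: C5 carries a terminal methylene group through a double bond, and it is singly bonded to C6. C6 is a methylene carbon with an amino group on it. The partner is hydroxylamine, `N[OH:7]`, whose oxygen O7 is bonded to its nitrogen and to the hydrogen H7.

Now read the changes off the labels. C2-C6 forms. C5-O7 forms. O1-H7 forms. C6-C5 breaks. O7-H7 breaks. C2-O1 drops to a single bond.

In the product `C=[C:5]([O:7]N)[CH:2]([OH:1])[CH2:6]N`, C2 now bears a hydroxyl group, made up of O1 and the former H7, and the aminomethyl carbon C6. C5 now bears O7, and through it the nitrogen of the former hydroxylamine.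

One level throughout, B3LYP-D3(BJ)/def2-SVP, geometries and harmonic frequencies included; 298.15 K, ideal gases at 1 atm each; in this class two molecules meet at the saddle point; each barrier is taken from the separated molecules. To the electronic barrier are added the changes in zero-point energy and thermal enthalpy and the entropy term, which is minus the temperature times the change in entropy. +9.8 kcal/mol: that is the correction of this step, whose barrier is 68.5 kcal/mol in electronic energy and 78.3 kcal/mol in free energy. The entropy term alone comes to +11.6 kcal/mol: at the saddle point two molecules move as one unit, and free motion has turned into vibration. +10.9 kcal/mol is the median correction over 33 of the class's steps, and +9.7 kcal/mol to +11.7 kcal/mol holds four in five of them; the step told here lies inside that range. The rule to carry over: electronic barrier plus 10.9 kcal/mol gives the barrier in free energy, within 1.2 kcal/mol for at least four in five counted steps. The rule's answer for this step is 79.4 kcal/mol, the calculated barrier 78.3 kcal/mol; they part by 1.1 kcal/mol: inside the margin.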